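Barrier notes on one step: `[CH:9]#[N+:1][NH-:4].O=[N+]([O-])c1cccc([C:6]#[CH:3])c1>>O=[N+]([O-])c1cccc(-[c:6]2[cH:9][n:1][nH:4][cH:3]2)c1`. C9 carries a single hydrogen and is triple-bonded to N1, which bears the formal plus charge. N4 bears the formal minus charge and one hydrogen. On the alkyne, C3 is the terminal carbon with its hydrogen, and C6 carries the phenyl ring, whose nitro group stands meta to the alkyne.

As drawn, from left to right, this step is a 1,3-dipolar cycloaddition of a nitrile imine to an alkyne. Two bonds form, C9-C6 and N4-C3. The product ring has five atoms, with the nitrophenyl group on C6.

The forecaster reasoned that a small, unsubstituted dipole would add readily. It thought the frontier orbitals of dipole and alkyne would lie close in energy. The nitro group was expected to polarize the alkyne and make C3 the more electrophilic end. The carbon end of the dipole should then prefer C3, so this orientation, with C9 going to C6, should sit somewhat above the other one. For the overall energy change, the forecaster reasoned that two pi bonds would be traded for two sigma bonds. It expected a negative reaction energy, since the high-energy dipole would be destroyed and an aromatic ring would appear.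

How high is the climb? Convention for everything below: energies are given in electronic energy at ωB97M-V/def2-TZVP//B3LYP-D3(BJ)/def2-SVP in the gas phase and a barrier is counted from the separated molecules, unless something else is named. The calculation arrives at a barrier that comes to 8.8 kcal/mol in electronic energy above the separated molecules at ωB97M-V/def2-TZVP//B3LYP-D3(BJ)/def2-SVP in the gas phase. The blind forecast of 14.0 kcal/mol for the barrier in electronic energy above the separated molecules at ωB97M-V/def2-TZVP//B3LYP-D3(BJ)/def2-SVP in the gas phase lies 5.2 kcal/mol over the calculated value.

Now the kinds of energy, all for this same saddle point. With zero-point energy included, next comes a barrier that comes to 9.8 kcal/mol in electronic energy with zero-point energy above the separated molecules at ωB97M-V/def2-TZVP//B3LYP-D3(BJ)/def2-SVP in the gas phase. Enthalpy brings a barrier that comes to 9.3 kcal/mol in enthalpy above the separated molecules at ωB97M-V/def2-TZVP//B3LYP-D3(BJ)/def2-SVP in the gas phase. On the geometry's own level, going from electronic energy to enthalpy at B3LYP-D3(BJ)/def2-SVP in the gas phase moves the barrier, counted from the separated molecules, by 0.5 kcal/mol: the two values count as about the same.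

What enters a rate constant is the height of the saddle point once temperature and entropy are counted in.

The harmonic treatment gives a barrier that comes to 20.8 kcal/mol in free energy (harmonic, 1 atm) above the separated molecules at ωB97M-V/def2-TZVP//B3LYP-D3(BJ)/def2-SVP in the gas phase. Handling the low modes after Grimme gives a barrier that comes to 21.7 kcal/mol in free energy (low modes after Grimme, 1 atm) above the separated molecules at ωB97M-V/def2-TZVP//B3LYP-D3(BJ)/def2-SVP in the gas phase. Changing the standard state, I note a barrier that comes to 18.9 kcal/mol in free energy (harmonic, 1 M) above the separated molecules at ωB97M-V/def2-TZVP//B3LYP-D3(BJ)/def2-SVP in the gas phase for the harmonic case. The Grimme case then stands at a barrier that comes to 19.8 kcal/mol in free energy (low modes after Grimme, 1 M) above the separated molecules at ωB97M-V/def2-TZVP//B3LYP-D3(BJ)/def2-SVP in the gas phase.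

Next I keep the geometries and swap the functional, and the barrier in electronic energy above the separated molecules in the gas phase, always with the saddle point and the minima on both sides as optimised at B3LYP-D3(BJ)/def2-SVP, comes to 6.0 kcal/mol at B3LYP-D3(BJ)/def2-SVP, 10.1 kcal/mol at M06-2X/def2-TZVP, 6.9 kcal/mol at PBE0-D3(BJ)/def2-TZVP, 10.8 kcal/mol at ωB97X-D/def2-TZVP and 8.8 kcal/mol at ωB97M-V/def2-TZVP. Set against the geometry's own level, in electronic energy in the gas phase, the change from B3LYP-D3(BJ)/def2-SVP to M06-2X/def2-TZVP//B3LYP-D3(BJ)/def2-SVP raises the barrier, counted from the separated molecules, by 4.1 kcal/mol. Next, in electronic energy in the gas phase, the change from B3LYP-D3(BJ)/def2-SVP to ωB97X-D/def2-TZVP//B3LYP-D3(BJ)/def2-SVP raises the barrier, counted from the separated molecules, by 4.8 kcal/mol. For the remaining hybrid, in electronic energy in the gas phase, the change from B3LYP-D3(BJ)/def2-SVP to PBE0-D3(BJ)/def2-TZVP//B3LYP-D3(BJ)/def2-SVP moves the barrier, counted from the separated molecules, by 0.9 kcal/mol: the two values count as about the same.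

Where does the step lead? The step closes with a reaction energy that comes to -107.6 kcal/mol in electronic energy between the minima at the two ends of the path at ωB97M-V/def2-TZVP//B3LYP-D3(BJ)/def2-SVP in the gas phase. Its companion figure is a reaction energy that comes to -105.1 kcal/mol in electronic energy between the minima at the two ends of the path at B3LYP-D3(BJ)/def2-SVP in the gas phase. Last comes a reaction energy that comes to -111.6 kcal/mol in electronic energy between the separate, relaxed molecules of the two sides at ωB97M-V/def2-TZVP//B3LYP-D3(BJ)/def2-SVP in the gas phase. The blind forecast of -78.0 kcal/mol for the reaction energy in electronic energy between the separate, relaxed molecules of the two sides at ωB97M-V/def2-TZVP//B3LYP-D3(BJ)/def2-SVP in the gas phase lies 33.6 kcal/mol over the calculated value.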